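The ring of `O=[S@@:4]1[CH2:3][C:5](c2cccnc2)=[CH:1][CH2:9][O:8]1` has six members: S4, C3, C5, C1, C9 and O8. S4 carries an oxygen outside the ring and is bonded on one side to the methylene C3 and on the other to the ring oxygen O8. O8 is bonded in turn to the methylene C9. The pyridine ring stands on C5, which is joined to C3 and shares the one ring double bond with C1. Neither methylene carries a substituent.

As drawn, `O=[S@@:4]1[CH2:3][C:5](c2cccnc2)=[CH:1][CH2:9][O:8]1>>O=[S:4]=[O:8].c1cncc([C:5](=[CH2:3])[CH:1]=[CH2:9])c1` takes the ring apart at two bonds, C3-S4 and C9-O8. Two molecules result: sulfur dioxide, `O=[S:4]=[O:8]`, and the diene `[CH2:9]=[CH:1][C:5](=[CH2:3])c1cccnc1`. On the sulfur side, O8-S4 rises to a double bond. On the carbon side, C3-C5 rises to a double bond and C1-C9 rises to a double bond, while C5-C1 drops to a single bond. C5 keeps the pyridine ring and stands inside the diene chain, between C3 and C1.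

The fork here lies in neither the bonds nor the products. Both paths break C3-S4 and C9-O8 in the same step, and both end at the same pair of molecules. They go by two names, exo and endo, and in each transition state the reacting atoms form a ring of six atoms. The exo path is drawn from `O=[S@@:4]1[CH2:3][C:5](c2cccnc2)=[CH:1][CH2:9][O:8]1` and the endo path from `O=[S@:4]1[CH2:3][C:5](c2cccnc2)=[CH:1][CH2:9][O:8]1`, two structures that are mirror images, but either enantiomer can take either path.

What, then, might tell the two paths apart? The forecaster reasoned that the pyridine ring would act equally on both paths since it would be remote from the configuration at sulfur. The forecaster thought that the oxygen on sulfur would be the discriminating factor. In the endo geometry its lone pairs should lie over C1 and C5 and give a favourable interaction with the developing diene. The exo geometry should force the sulfur lone pair toward the developing diene, and the forecaster judged that to be a poorer interaction. The forecaster expected that the endo path would have the lower barrier. The forecaster judged that the pyridine ring would not amplify the difference.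

Unless something else is named, an energy here is an electronic energy at ωB97M-V/def2-TZVP on geometries from B3LYP-D3(BJ)/def2-SVP in the gas phase, and a barrier is counted from the reactant at its lowest located minimum. As to the ordering of the two barriers, the blind forecast that the endo path would have the lower barrier holds: the barrier in electronic energy above the reactant at its lowest located minimum at ωB97M-V/def2-TZVP//B3LYP-D3(BJ)/def2-SVP in the gas phase on the exo path, 26.0 kcal/mol, is higher than that on the endo path, 23.2 kcal/mol. The blind forecast of 1.5 kcal/mol for the gap by which the endo path would lie below the other, both barriers taken in electronic energy above the reactant at its lowest located minimum at ωB97M-V/def2-TZVP//B3LYP-D3(BJ)/def2-SVP in the gas phase, came out 1.3 kcal/mol too small, which counts as a hit.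

How far has each path travelled when it reaches its saddle point? By bond order is meant the Wiberg bond order in the IAO basis, at B3LYP-D3(BJ)/def2-SVP. The transition state is central in both paths. For the breaking bonds C3-S4 and C9-O8, the two paths are about the same in the mean share of their change in bond order that the two breaking bonds have made, the share of its change in bond order that C3-S4 has made, the share of its change in bond order that C9-O8 has made and the synchronicity, all at the transition state.

The verdict on the pair can now be stated. The endo path is favoured over the exo path, of the paths computed: the barrier in electronic energy above the reactant at its lowest located minimum at ωB97M-V/def2-TZVP//B3LYP-D3(BJ)/def2-SVP in the gas phase of the endo path lies 2.8 kcal/mol below that of the exo path.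

What of the products, once sulfur dioxide and the diene stand apart? The reaction energy in electronic energy between the separate, relaxed molecules of the two sides at ωB97M-V/def2-TZVP//B3LYP-D3(BJ)/def2-SVP in the gas phase on the exo path, 10.0 kcal/mol, and that on the endo path, 10.0 kcal/mol, are about the same.

A last reading of the pair comes from the method that supplied the geometries: the barrier in electronic energy above the reactant at its lowest located minimum at B3LYP-D3(BJ)/def2-SVP in the gas phase on the endo path, 18.9 kcal/mol, is lower than that on the exo path, 21.3 kcal/mol.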